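Which bonds have to be made and which have to be broken in `Fc1ccccc1-c1cc[n:8]cc1.C[C:7](=[O:6])[O:4][OH:3]>>Fc1ccccc1-c1cc[n+:8]([O-:3])cc1.C[C:7]([OH:6])=[O:4]`?

As drawn, from left to right, this step is an oxidation of a pyridine at nitrogen to its N-oxide by a peracid. Two bonds have to be made, N8-O3 and H3-O6, and two have to be broken, O3-H3 and O3-O4. Take the left side of the arrow. The pyridine is a six-membered ring whose nitrogen, N8, carries no oxygen and no formal charge. An ortho-fluorophenyl ring is attached to the ring carbon opposite N8. Its partner is peracetic acid, in which the carbonyl carbon C7 bears a methyl group, is double-bonded to O6 and is single-bonded to O4. O4 is joined to O3, and O3 carries the hydrogen H3.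

Now the right side. O3 has lost both O4 and H3 and is bound to N8 alone. In this N-oxide, O3 carries a formal negative charge and N8 a formal positive charge, on neighbouring atoms of a neutral molecule. The other product is acetic acid, and the former H3 is now bound to O6, the carbonyl oxygen of the peracid. C7-O6 drops to a single bond, and O4-C7 rises to a double bond. O6 has become the hydroxyl oxygen of the acid, and O4, the peroxide oxygen that was bound to O3, has become its carbonyl oxygen.

For both reaction energies the reactant side's energy is taken off the product side's: a difference between the separate, relaxed molecules of the two sides; the class is one in which two molecules become two others; geometries, harmonic frequencies and energies are all computed at B3LYP-D3(BJ)/def2-SVP in the gas phase. In electronic energy the reaction energy is -26.5 kcal/mol, with zero-point energy -25.8 kcal/mol: this step's correction comes to +0.7 kcal/mol. The correction is a change in zero-point energy, the energy that every vibration keeps even at absolute zero: the product side's less the reactant side's. Taking every class together, over 2,071 computed steps in which two molecules become two others, none larger than 23 non-hydrogen atoms, the median correction is +1.2 kcal/mol, four in five from -0.2 kcal/mol to +1.8 kcal/mol; for a step whose class is not counted, that gives: electronic reaction energy plus 1.2 kcal/mol, margin 1.4 kcal/mol. A step run backwards has the opposite correction, though, so that estimate holds only for steps like those counted. The 58 steps counted for this class have their median correction at +0.6 kcal/mol, and four in five of the corrections lie between +0.5 kcal/mol and +0.7 kcal/mol; the step told here stands at the upper end of that range. The reaction energy with zero-point energy of a further step of this class is estimated by its electronic reaction energy plus 0.6 kcal/mol, the margin being 0.1 kcal/mol, as far as that range reaches from the median; it is the correction's spread that the margin measures: how accurate the reaction energy is at this level is another matter. For this step the coarser estimate is -25.3 kcal/mol, the computed value -25.8 kcal/mol: 0.5 kcal/mol away, inside the coarser rule's margin of 1.4 kcal/mol. Worked with the class's median, -26.5 kcal/mol plus 0.6 kcal/mol comes to -25.9 kcal/mol, 0.1 kcal/mol from the computed -25.8 kcal/mol, inside the class's margin of 0.1 kcal/mol; on this step the class's rule is the closer of the two.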